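Start with what sits on the reacting atoms in `CC(=O)[CH:8]=[N+:3]=[N-:2].Clc1ccc(C[C:5]#[CH:4])cc1>>CC(=O)[C@H:8]1[N:3]=[N:2][CH:4]=[C:5]1Cc1ccc(Cl)cc1`. C8 carries one hydrogen and a carbonyl group, and that carbonyl group ends in a methyl group. C8 is bonded to N3, and N3 to the end nitrogen N2. In the other partner C4 is the bare end of the triple bond, with its one hydrogen, and C5 carries a methylene group that leads to a benzene ring with a chlorine opposite. On the right of the arrow, C8-C5 and N2-C4 are new bonds, and C8, N3, N2, C4 and C5 make a ring of five atoms. C8-N3 drops to a single bond, and C5-C4 drops to a double bond.

The step drawn here, read from left to right, is a 1,3-dipolar cycloaddition of a diazo compound to an alkyne. In the transition state the reacting atoms form a ring of five atoms, and the carbonyl group on C8 stands s-trans.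

How high is the climb to that saddle point, from which starting point is the height counted, and how far does the number move when the same structures go to other methods?

From here on, unless the sentence names something else, read every energy as electronic energy at ωB97M-V/def2-TZVP on geometries from B3LYP-D3(BJ)/def2-SVP in the gas phase and every barrier as measured from the separated molecules. The two molecules face a barrier that comes to 17.0 kcal/mol in electronic energy above the separated molecules at ωB97M-V/def2-TZVP//B3LYP-D3(BJ)/def2-SVP in the gas phase.

The two partners can also start as a complex, at the reactant end of the path, and that gives a second place to count from. From that complex the step faces a barrier that comes to 24.6 kcal/mol in electronic energy above the complex of the two partners at ωB97M-V/def2-TZVP//B3LYP-D3(BJ)/def2-SVP in the gas phase. How far apart do the two starting points lie with the method that made the geometries? Counted from the complex of the two partners the barrier in electronic energy at B3LYP-D3(BJ)/def2-SVP in the gas phase is 9.9 kcal/mol higher than counted from the separated molecules. The depth of the complex is no sharp number here: in a double-zeta basis close partners borrow each other's basis functions, and that lowers both the complex and the transition state by a few kcal/mol against the separated molecules.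

Now keep the starting point fixed and change the method. One set of structures, the saddle point and the minima on both sides as optimised at B3LYP-D3(BJ)/def2-SVP, gives a barrier in electronic energy above the separated molecules in the gas phase of 11.6 kcal/mol at B3LYP-D3(BJ)/def2-SVP, 19.2 kcal/mol at B3LYP/6-31G(d), 16.4 kcal/mol at M06-2X/6-311+G(d,p), 17.0 kcal/mol at ωB97X-D/6-311+G(d,p) and 17.0 kcal/mol at ωB97M-V/def2-TZVP.

Each method can also be held against the one that made the geometries. In the first comparison, going from B3LYP-D3(BJ)/def2-SVP to B3LYP/6-31G(d)//B3LYP-D3(BJ)/def2-SVP, in electronic energy in the gas phase, raises the barrier, counted from the separated molecules, by 7.6 kcal/mol. In the second, going from B3LYP-D3(BJ)/def2-SVP to M06-2X/6-311+G(d,p)//B3LYP-D3(BJ)/def2-SVP, in electronic energy in the gas phase, raises the barrier, counted from the separated molecules, by 4.8 kcal/mol. In the third, going from B3LYP-D3(BJ)/def2-SVP to ωB97X-D/6-311+G(d,p)//B3LYP-D3(BJ)/def2-SVP, in electronic energy in the gas phase, raises the barrier, counted from the separated molecules, by 5.4 kcal/mol.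

Last comes a surrounding liquid, with two models for each of two solvents. For one solvent, the barrier, counted from the separated molecules, rises by 2.2 kcal/mol on the way from the gas phase into a conductor-like polarizable continuum model of toluene, at B3LYP-D3(BJ)/def2-SVP, in electronic energy, and the barrier, counted from the separated molecules, rises by 2.3 kcal/mol on the way from the gas phase into the SMD (solvation model based on density) continuum model of toluene, at B3LYP-D3(BJ)/def2-SVP, in electronic energy. For the other, the barrier, counted from the separated molecules, rises by 4.0 kcal/mol on the way from the gas phase into a conductor-like polarizable continuum model of acetonitrile, at B3LYP-D3(BJ)/def2-SVP, in electronic energy, and the barrier, counted from the separated molecules, rises by 3.7 kcal/mol on the way from the gas phase into the SMD (solvation model based on density) continuum model of acetonitrile, at B3LYP-D3(BJ)/def2-SVP, in electronic energy.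

Where does the step lead, once the ring has closed? The step has a reaction energy of -40.0 kcal/mol in electronic energy between the minima at the two ends of the path at B3LYP-D3(BJ)/def2-SVP in the gas phase. It also has a reaction energy of -43.2 kcal/mol in electronic energy between the minima at the two ends of the path at ωB97M-V/def2-TZVP//B3LYP-D3(BJ)/def2-SVP in the gas phase.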